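The ring in which the bonds change at the saddle point of `F[C:6]([CH:7]=[CH2:9])=[CH2:2].c1cncc(C[CH:1]=[O:8])c1>>F[C:6]1=[CH:7][CH2:9][O:8][C@@H:1](Cc2cccnc2)[CH2:2]1` has six atoms: C1, C2, C6, C7, C9 and O8. The transition state has the endo shape.

The step drawn here, read from left to right, is a hetero-Diels-Alder reaction of a diene with a heterodienophile.

Which bonds must change? In the diene `[CH2:9]=[CH:7][C:6](=[CH2:2])F`, C2 and C9 are the two open ends, and fluorine sits on C6. In `[O:8]=[CH:1]Cc1cccnc1`, C1 and O8 are the carbon and the oxygen of the aldehyde group. The new bonds are C2-C1 and C9-O8. C6-C7 rises to a double bond. C2-C6 drops to a single bond, C7-C9 drops to a single bond, and C1-O8 drops to a single bond. In the product `F[C:6]1=[CH:7][CH2:9][O:8][C@@H:1](Cc2cccnc2)[CH2:2]1`, fluorine is still on C6, and C1 keeps its methylene link to the pyridine ring.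

The saddle point and the minima on both sides were optimised at B3LYP-D3(BJ)/def2-SVP. Every other level named below is a single point on those geometries. How high is the barrier at the geometry's own level, and what is the energy of the whole step? Here the level is B3LYP-D3(BJ)/def2-SVP in the gas phase, energies are told in electronic energy and a barrier is measured from the separated molecules, save where something else is named. The calculation arrives at a barrier that comes to 16.3 kcal/mol in electronic energy above the separated molecules at B3LYP-D3(BJ)/def2-SVP in the gas phase. The whole step carries a -28.7 kcal/mol reaction energy in electronic energy between the separate, relaxed molecules of the two sides at B3LYP-D3(BJ)/def2-SVP in the gas phase.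

What happens when the basis set alone is exchanged? This question goes to B3LYP-D3(BJ)/6-31G(d). On those geometries the answer is a barrier that comes to 15.4 kcal/mol in electronic energy above the separated molecules at B3LYP-D3(BJ)/6-31G(d)//B3LYP-D3(BJ)/def2-SVP in the gas phase. For the whole step it yields a -28.5 kcal/mol reaction energy in electronic energy between the separate, relaxed molecules of the two sides at B3LYP-D3(BJ)/6-31G(d)//B3LYP-D3(BJ)/def2-SVP in the gas phase. How far apart are the two barriers? Going from B3LYP-D3(BJ)/def2-SVP to B3LYP-D3(BJ)/6-31G(d)//B3LYP-D3(BJ)/def2-SVP, in electronic energy in the gas phase, moves the barrier, counted from the separated molecules, by 0.9 kcal/mol: the two values count as about the same.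

What remains is the level with another functional and another basis set, ωB97X-D/def2-TZVP. On the same geometries the calculation yields a barrier that comes to 23.5 kcal/mol in electronic energy above the separated molecules at ωB97X-D/def2-TZVP//B3LYP-D3(BJ)/def2-SVP in the gas phase. The whole step there carries a -27.8 kcal/mol reaction energy in electronic energy between the separate, relaxed molecules of the two sides at ωB97X-D/def2-TZVP//B3LYP-D3(BJ)/def2-SVP in the gas phase. And how far does this barrier stand from that of the geometry's own level? Going from B3LYP-D3(BJ)/def2-SVP to ωB97X-D/def2-TZVP//B3LYP-D3(BJ)/def2-SVP, in electronic energy in the gas phase, raises the barrier, counted from the separated molecules, by 7.2 kcal/mol.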